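`c1c2c(OC=C(c3cc(OC)c(cc3)OC)[C@H]2[OH:1])cc(OC)c1.C[C:2]([n+:7]1cn(cc1)C)=O.[O-:4]C(=O)C(C)C`

How high is the barrier of this step, and how long are O1-C2 and C2-N7 at its transition state? The drawn structures are `c1c2c(OC=C(c3cc(OC)c(cc3)OC)[C@H]2[OH:1])cc(OC)c1.C[C:2]([n+:7]1cn(cc1)C)=O.[O-:4]C(=O)C(C)C>>O1c2c([C@H]([O:1][C:2](=O)C)C(c3cc(c(cc3)OC)OC)=C1)ccc(OC)c2.C(C)(C([OH:4])=O)C.c1c[n:7]cn1C`. The drawing shows an acyl transfer from an acyl imidazolium ion to an alcohol, with a carboxylate taking the proton.

In the substrate, the hydroxyl oxygen O1 bears H1 and sits on a ring carbon. In the acetyl methylimidazolium, the acetyl carbon C2 is bonded to N7 of the cationic ring. The isobutyrate bears its negative charge on O4. Across the arrow, O1-C2 and H1-O4 form, and C2-N7 and O1-H1 break. The products are the acetate ester of the substrate, isobutyric acid and neutral methylimidazole.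

The forecaster was shown the structures, the changing bonds, the method and the questions, and no number. The forecaster reasoned that the isobutyrate would act as a general base. It reasoned that the cationic ring nitrogen would make the acetyl methylimidazolium a very strong acylating agent. The forecaster pictured a tightly bound ion pair in the gas phase. It expected the reorganisation of those contacts to raise the barrier. The forecaster expected neutralised charges to work against that cost. It expected O1 to gain alkoxide character as H1 moved to O4. The forecaster concluded with one figure for the barrier.

For the transition state, the forecaster pictured a tetrahedral arrangement at C2. It argued that an excellent leaving group would leave no need for a stable tetrahedral intermediate. It expected C2-N7 to be stretched beyond its normal length. It expected O1-C2 to be partly made at a like distance, in a balanced and synchronous passage.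

Now the calculation. Both geometries and energies were taken from OrbMol v2, which is a neural network potential. The potential approximates ωB97M-V with def2-TZVPD. A small network taught on like steps at the potential's target DFT level adjusted the electronic energies and left the geometries unchanged. Barriers count from the minimum at the start of the path, in gas-phase electronic energy; in that minimum the molecules form one complex.

The step comes with an energy of reaction of -26.8 kcal/mol, from start to end of the path, the products lying together as one complex. Its climb comes out as a 4.8 kcal/mol barrier. The blind guess of 11.0 kcal/mol for the barrier proved 6.2 kcal/mol too high. Only one starting arrangement and conformer of the partners was followed.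

Next, the proton. The hydroxyl side carries O1-H1 of length 1.00 Å in the path's first minimum and O1-H1 measuring 1.14 Å in the transition structure. The carboxylate side carries H1-O4 measuring 1.28 Å at the saddle and H1-O4 measuring 1.01 Å in the path's last minimum. The bond orders are of Wiberg's kind, by GFN2-xTB. The proton transfer shows an O1-H1 bond order of 0.48 at the transition state beside an H1-O4 bond order of 0.34. The acetyl carbon shows a C2-N7 bond order of 0.82 beside an O1-C2 bond order of 0.36.

Now the two lengths in question. The ring side of C2 has a C2-N7 distance of 1.46 Å at the reactant end and C2-N7 measuring 1.52 Å at the saddle point. The guess of 1.70 Å for C2-N7 lay 0.18 Å too long. The alcohol side of C2 has an O1-C2 length of 1.35 Å in the path's last minimum and O1-C2 measuring 1.88 Å in the transition state. The forecast of 1.72 Å for O1-C2 lay 0.16 Å too short. Zero-point energy is left out of the electronic energies, while a hydrogen moves in this step. Not drawn is a hydrogen bond at the end, from the former H1 to N7. At the end of this path the imidazole has left the carbon; a shallow tetrahedral adduct on the way is not ruled out at the reference level.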